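Notes to self on the rearrangement `O[C:8](O)=[N:9][C:3]#[CH:5]>>O[C:8](O)=[CH:5][C:3]#[N:9]`. Start with what the drawing shows. In the reactant `O[C:8](O)=[N:9][C:3]#[CH:5]`, C8 carries two hydroxyl groups and is double-bonded to N9. N9 is singly bonded to C3, and C3 is triple-bonded to C5, a terminal alkyne carbon with one hydrogen. In the product `O[C:8](O)=[CH:5][C:3]#[N:9]`, C8 still carries both hydroxyl groups, but its double bond now goes to C5. C5 keeps its hydrogen and is singly bonded to C3, and C3 has become the carbon of a cyano group with N9 as the nitrogen.

So the bookkeeping is this. C8-C5 forms. C8-N9 breaks. C3 stays attached to both of its neighbours throughout. The dihydroxy carbon moves from one end of the N9, C3, C5 chain to the other end. The reacting atoms C8, N9, C3 and C5 close a ring of four atoms at the transition state.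

Questions to carry along the path. How high is the saddle point? Where in the bond-changing stretch does it lie? How far have C8-C5 and C8-N9 each come there? Does the path have one stage or several?

Conventions, so I do not trip over them later: energies are given in electronic energy at B3LYP-D3(BJ)/def2-SVP in the gas phase, unless something else is named, and a barrier is counted from the minimum at the reactant end of the path. Also, charges are IAO charges and bond orders are Wiberg bond orders in the IAO basis.

Walking from the reactant end, the thing to look at is the distance between C8 and the alkyne terminus, next to the bond that C8 still has to nitrogen. In the calculation, at 25% of the stretch of the path in which the bonds change the electronic energy at B3LYP-D3(BJ)/def2-SVP in the gas phase is 64.3 kcal/mol above the minimum at the reactant end of the path, with C8-C5 at 2.43 Å (bond order 0.14), C8-N9 at 1.36 Å (1.18).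

Next thing to look at is the top of the profile. The four-membered arrangement costs a barrier in electronic energy above the minimum at the reactant end of the path at B3LYP-D3(BJ)/def2-SVP in the gas phase that comes to 81.2 kcal/mol. On the same geometries, a second treatment yields a barrier in electronic energy above the minimum at the reactant end of the path at ωB97M-V/def2-TZVP//B3LYP-D3(BJ)/def2-SVP in the gas phase that comes to 75.3 kcal/mol.

Where does that top sit? Along the path, the transition state comes at 48% of the stretch of the path in which the bonds change. By the bond changes themselves, judged by how far the bond changes have come, the transition state is central.

What do the two bonds at C8 look like right there? The optimised saddle point is the place where at 48% of the stretch of the path in which the bonds change the electronic energy at B3LYP-D3(BJ)/def2-SVP in the gas phase is 81.2 kcal/mol above the minimum at the reactant end of the path, with C8-C5 at 1.76 Å (bond order 0.58), C8-N9 at 1.59 Å (0.72).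

Which of the two has come further at that geometry? By the computed bond orders, at the transition state, C8-N9 is further along than C8-C5. The midpoints of the two changes can be located as well: C8-N9 reaches half of its change at 45% of the stretch of the path in which the bonds change, and C8-C5 reaches half of its change at 55% of that stretch.

On the number of stages, the path has a single stage.

Finally the product end of the stretch. What to check there is the new carbon-carbon contact at C8 and how distant the nitrogen has become. Computed, at 100% of the stretch of the path in which the bonds change the electronic energy at B3LYP-D3(BJ)/def2-SVP in the gas phase is 12.9 kcal/mol above the minimum at the reactant end of the path, with C8-C5 at 1.40 Å (bond order 1.37), C8-N9 at 2.86 Å (0.05).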